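On the left of `[C:8]([O:7][C:1]([C@@H](Nc1nc(-c2n3CCCCn3c(=O)c2-c2ccc(cc2)F)ccn1)C)([CH3:5])C)(C)=[O:3]>>[O:7]=[C:8](C)[OH:3].c1(N[C@@H](C)[C:1](C)=[CH2:5])nccc(-c2c(c(n3n2CCCC3)=O)-c2ccc(F)cc2)n1`, C1 is a carbon with no hydrogen on it. It carries a methyl group, the methyl group C5, the acetate oxygen O7 and a neighbouring carbon. That neighbouring carbon bears one more methyl group, one hydrogen and an amino nitrogen joined to a pyrimidine ring. The pyrimidine in turn holds a fused ring system with a fluorophenyl group. The acetate is O7 joined to C8, and C8 holds a methyl group and the carbonyl oxygen O3. H5 sits on C5. On the right stand acetic acid and an alkene with C1-C5 as its double bond.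

The drawing shows a loss of acetic acid from an acetate.

Three bonds form or break: O3-H5 forms, while O7-C1 and C5-H5 break. C1-C5 rises to a double bond, C8-O7 turns into a double bond, and C8-O3 falls to a single bond.

The forecaster reasoned that a tertiary C1 could bear considerable positive charge. The carbon-oxygen bond should therefore stretch well ahead of the proton transfer. The transition state should look like a tight ion pair of a tertiary cation and an acetate. The forecaster expected O7-C1 to be greatly elongated and C5-H5 to be only moderately stretched.

For the barrier, the forecaster reasoned that tertiary alkyl acetates should need less than primary or secondary ones. The forecaster thought that the amino nitrogen would withdraw slightly and mildly disfavour cationic character at C1. The forecaster judged that the extra substitution would roughly cancel this effect. A small net rise might remain. The forecaster assumed that the free energy barrier would be close to the enthalpy barrier.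

Now the computed structures. Two bonds must break, and the calculation has them at an O7-C1 distance of 1.47 Å at the path's reactant end and a C5-H5 distance of 1.09 Å at the path's reactant end. The three reacting bonds then stand at 1.41 Å for O3-H5 and 2.18 Å for O7-C1 and 1.25 Å for C5-H5 at the saddle. The bond that forms comes to an O3-H5 distance of 0.98 Å at the end of the path.

On the breaking carbon-oxygen bond, the blind guess of 2.33 Å for O7-C1 at the transition state proved 0.15 Å too long. The guess of 1.27 Å for C5-H5 was 0.02 Å too long.

How far has each bond changed? GFN2-xTB provided the bond orders, of Wiberg's kind. The three reacting bonds show an O3-H5 bond order of 0.28 at the transition state, an O7-C1 bond order of 0.22 and a C5-H5 bond order of 0.54. Around C8 and along C1-C5 come a C8-O3 bond order of 1.43, a C8-O7 bond order of 1.48 and a C1-C5 bond order of 1.35.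

How high is the step? Behind the coordinates and energies stands a neural network potential, OrbMol v2. The potential was fitted to ωB97M-V/def2-TZVPD. A small network taught on like steps at the potential's target DFT level adjusted the electronic energies and left the geometries unchanged. Barriers count from the path's first minimum, as gas-phase free energy (low modes after Grimme, at 298 K and 1 atm). This step carries an activation barrier of 37.8 kcal/mol. The blind forecast of 39.0 kcal/mol for the barrier turned out 1.2 kcal/mol too high. Last comes a 5.9 kcal/mol reaction energy from one end of the path to the other, where the products stay together as one complex. The barrier is that of one initial conformer. Not drawn is a hydrogen bond at the transition state and at the end, from a hydrogen on nitrogen to O7. Thermal terms come from the uncorrected potential.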